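`C=[C:8](/[C:2](C)=[N:6]/O)[CH:7](C)N`

The reacting atoms of this case carry simple groups. C7 bears a methyl group and an amino group and is joined to C8, and C8 bears a terminal methylene. C2 bears a methyl group and is double-bonded to N6, which bears a hydroxyl group. The reaction as drawn is `C=[C:8](/[C:2](C)=[N:6]/O)[CH:7](C)N>>C=[C:8]=[C:2](C)[N:6](O)[CH:7](C)N`. C7 is the carbon that moves: C7-C8 breaks and C7-N6 forms in the same step. C2-C8 rises to a double bond, and C2-N6 drops to a single bond. C7, C8, C2 and N6 form a ring of four atoms at the transition state.

From the structures one would expect a shift of this kind to be intrinsically difficult, since C7 would have to let go of one end before it could reach the other. The forecaster reasoned that the amino group on C7 should help somewhat, and it reasoned that the charge separation along the shift would stay costly. The forecaster concluded that this cost would set the height of the barrier. The product should lie above the reactant, with conjugation lost and a carbon-carbon bond exchanged for a weaker carbon-nitrogen bond. The forecaster inferred that the transition state should be late, with C7-C8 essentially gone and C7-N6 still forming. The forecaster concluded that the break of C7-C8 should come first. The forecaster expected a single smooth stage.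

For the path itself, the level is B3LYP-D3(BJ)/def2-SVP in the gas phase and the energies are given in electronic energy, unless something else is named; a barrier is counted from the minimum at the reactant end of the path. Charges are IAO charges and bond orders are Wiberg bond orders in the IAO basis.

Where does the transition state lie? The transition state lies at 42% of the stretch of the path in which the bonds change. Looking at C7 and its two partners, at 42% of the stretch of the path in which the bonds change the electronic energy at B3LYP-D3(BJ)/def2-SVP in the gas phase is 79.5 kcal/mol above the minimum at the reactant end of the path, with C7-N6 at 2.47 Å (bond order 0.21), C7-C8 at 2.68 Å (0.23). The height of this saddle point appears as a barrier in electronic energy above the minimum at the reactant end of the path at ωB97M-V/def2-TZVP//B3LYP-D3(BJ)/def2-SVP in the gas phase that comes to 86.8 kcal/mol. The path's own figure is a barrier in electronic energy above the minimum at the reactant end of the path at B3LYP-D3(BJ)/def2-SVP in the gas phase that comes to 79.5 kcal/mol. The blind forecast of 45.0 kcal/mol for the barrier in electronic energy above the minimum at the reactant end of the path at B3LYP-D3(BJ)/def2-SVP in the gas phase was 34.5 kcal/mol too low. As to the position of the saddle point, the blind forecast that the transition state would be late does not hold: the two forming and breaking bonds have made 49% of their change in bond order at the transition state, on average: by that measure (under 40% early, over 60% late) it is central; where it lies on the way, in per cent of the stretch, is another measure.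

Do C7-C8 and C7-N6 change together or one after the other? The blind forecast that C7-C8 would change before C7-N6 along the path holds: along the path C7-N6 lags behind C7-C8. Bond by bond, C7-C8 reaches half of its change at 28% of the stretch of the path in which the bonds change, and C7-N6 reaches half of its change at 69% of that stretch. Over the whole profile, the blind forecast that the path would run in one stage holds: the path runs in one stage.

Turning again to C7, at 99% of the stretch of the path in which the bonds change the electronic energy at B3LYP-D3(BJ)/def2-SVP in the gas phase is 37.2 kcal/mol above the minimum at the reactant end of the path, with C7-N6 at 1.62 Å (bond order 0.85), C7-C8 at 2.90 Å (0.01). At 99% of that stretch the path is not yet at its end: the energy there lies 13.2 kcal/mol above the minimum at the product end of the path. The calculation gives a 24.0 kcal/mol reaction energy in electronic energy between the minima at the two ends of the path at B3LYP-D3(BJ)/def2-SVP in the gas phase.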